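How high is the barrier for this palladium step? Turn to the drawing: `[Pd+:6]<-1([CH2:3][CH2:4]c2ccc(cc2Cl)/C=C/C2N([C@H]3C(=O)N(C(N(C)[C@H]3N=2)=O)C)C)<-[n:2]2c(-c3[n:5]1cccc3)cccc2>>[PdH+:6]<-1<-2(<-[CH:4](c3c(cc(/C=C/C4=N[C@@H]5N(C)C(=O)N(C([C@@H]5N4C)=O)C)cc3)Cl)=[CH2:3]2)<-[n:2]2ccccc2-c2cccc[n:5]12`. The step is the loss of a beta hydrogen from a cationic palladium alkyl to the metal. What sits on the metal? In the starting complex Pd6 carries bipyridine. C3 is a methylene on Pd6, and C4 beside it carries H4 and a benzene ring. That ring bears a chlorine next to its point of attachment and, opposite that point, a vinyl link to fused rings with carbonyl groups. In the drawing Pd6-H4 forms while C4-H4 breaks; C4 joins Pd6 as part of the bound alkene. Though it is not drawn, at the start H4 and C4 are already held by Pd6, an agostic contact. The complex holds a single positive charge overall, and the counterion was left out. The origin of both energies and geometries is a neural network potential, OrbMol v2.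

The forecaster worked blind, with a note on the starting form, the drawing and the kind of step, and no number. It took the start for a tight agostic complex, with little left to reorganise beyond sliding H4 fully onto the metal while C3 and C4 turned towards a side-on alkene. It reasoned that bipyridine, a rigid and modest donor, left the metal electrophilic and hungry for the hydride, which argued for a low barrier, and it saw no severe strain, although the nitrogen opposite the new hydride would loosen somewhat. C4 was benzylic and the growing alkene could conjugate with the aryl ring and the vinyl heterocycle, which it judged to lower both the barrier and the end energy, while the ortho chlorine might give a little of that back through twist and contact with the metal. The remote urea rings it set aside as spectators. It therefore settled on a low barrier and a late saddle point, with the end level with the start or slightly above it, Pd6-H4 almost finished and C4-H4 largely broken.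

OrbMol v2 imitates ωB97M-V/def2-TZVPD; a small network trained at that level on similar steps corrected its electronic energies. On Pd6, C3 lies opposite N2 at the start and the former H4 opposite N5 at the end, and no rearranged form was calculated. The zero is the starting form, in gas-phase electronic energy. From there you face a climb of 3.8 kcal/mol to the saddle point. One initial conformer stands behind the barrier. On the barrier the forecaster offered 4.5 kcal/mol, which is 0.7 kcal/mol too high. The end lies at -0.3 kcal/mol against the start, which counts as level. Electronic energies contain no zero-point energy, while a hydrogen moves in this step.

How far has H4 left C4? Before the step C4-H4 is 1.25 Å, at the saddle point 1.74 Å. On C4-H4 at the saddle point the forecaster offered 1.60 Å, which is 0.14 Å too short. And how far has it reached Pd6? Pd6-H4 is 1.53 Å at the saddle point and 1.51 Å after the step. On Pd6-H4 at the transition state the forecaster gave 1.56 Å, which is 0.03 Å too long. What of the carbons? Pd6-C4 is 2.25 Å before the step and 2.24 Å at the transition state. Pd6-C3 passes from 2.00 Å before the step to 2.09 Å at the transition state and to 2.20 Å after the step. C3-C4 is 1.47 Å before the step, 1.40 Å at the saddle and 1.37 Å after the step. And the bipyridine? Before the step Pd6-N5 is 2.08 Å, at the transition state 2.15 Å, after the step 2.19 Å. At the saddle point Pd6-N2 comes to 2.09 Å; it is 2.13 Å before the step and 2.08 Å after the step. The angle C4-H4-Pd6 passes from 86° at the saddle point to 60° after the step.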